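I start with what is drawn. The reactant is `N#CC[C:7]([O:3][CH2:4][CH:2]=[CH2:9])=[CH2:6]`. C7 carries three things: the oxygen O3, the terminal methylene C6 by a double bond, and a methylene group that leads on to the cyano group. O3 is bonded to C4, a methylene carbon. C4 is bonded to C2, and C2 is double-bonded to the terminal methylene C9. The cyano group is one saturated carbon away from C7.

The product is `N#CC[C:7](=[O:3])[CH2:6][CH2:9][CH:2]=[CH2:4]`. I compare the two drawings. C6-C9 forms. O3-C4 breaks. C7-O3 rises to a double bond, and C4-C2 rises to a double bond. C6-C7 drops to a single bond, and C2-C9 drops to a single bond. The reacting atoms are C7, O3, C4, C2, C9 and C6. At the transition state they form a ring of six atoms, and its shape is boat.

What would one expect without any number? The forecaster reasoned that the boat shape would cost energy over the chair shape. It thought that the cyano group would matter only slightly, since a saturated carbon separates it from the reacting atoms. The barrier was guessed from these two considerations. The forecaster argued that the gain of a strong carbonyl bond should release energy, and it concluded that the transition state would be central. The forecaster pictured a single event through one transition state. It reasoned that O3-C4 would change before C6-C9, since the oxygen lone pairs and the coming carbonyl should support a partly dissociated arrangement. The forecaster thought that the boat shape would add to this.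

Now I walk the path. Two conventions come in here. For the energies, the level is B3LYP-D3(BJ)/def2-SVP in the gas phase and the energies are given in electronic energy, unless something else is named; a barrier is counted from the minimum at the reactant end of the path. For the bonds, bond orders are Wiberg bond orders in the IAO basis.

I begin near the reactant end and look at the two ends of the six-atom chain and at the bond from oxygen to C4. 2% into the stretch of the path in which the bonds change, the electronic energy at B3LYP-D3(BJ)/def2-SVP in the gas phase stands at 12.5 kcal/mol above the minimum at the reactant end of the path; C6-C9 is 2.78 Å long (bond order 0.03), O3-C4 is 1.50 Å long (0.86).

Next I want the top of the path. The climb comes out as a barrier in electronic energy above the minimum at the reactant end of the path at B3LYP-D3(BJ)/def2-SVP in the gas phase that comes to 27.2 kcal/mol. Beside it stands the single-point value, a barrier in electronic energy above the minimum at the reactant end of the path at ωB97M-V/def2-TZVP//B3LYP-D3(BJ)/def2-SVP in the gas phase that comes to 33.4 kcal/mol. On the height: the blind forecast of 31.0 kcal/mol for the barrier in electronic energy above the minimum at the reactant end of the path at B3LYP-D3(BJ)/def2-SVP in the gas phase lies 3.8 kcal/mol over the calculated value.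

Where on the path is that top? The transition state lies at 42% of the stretch of the path in which the bonds change. The blind forecast that the transition state would be central holds: judged by how far the bond changes have come, the transition state is central.

How do the two sigma bonds compare there? In the optimised saddle point, at the transition state, C6-C9 is less advanced than O3-C4. I check this against the midpoints of the two changes. O3-C4 is half changed at 36% of the stretch of the path in which the bonds change. C6-C9 is half changed at 57% of that stretch. As for the sequence, the blind forecast that O3-C4 would change before C6-C9 along the path holds: along the path C6-C9 lags behind O3-C4.

Now I move past the top and look at the same two distances again, on the product side. 73% into the stretch of the path in which the bonds change, the electronic energy at B3LYP-D3(BJ)/def2-SVP in the gas phase stands at 15.7 kcal/mol above the minimum at the reactant end of the path; C6-C9 is 2.01 Å long (bond order 0.71), O3-C4 is 2.28 Å long (0.10).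

One question is left: does the path pause anywhere between the two bond changes? Concerning the shape of the path, the blind forecast that the path would run in one stage holds: along the path the bonds change in one stage.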